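`c1ccc([CH:7]=[N+:9]=[N-:5])cc1.C[C:4]#[C:8]c1ccoc1`

The ring in which the bonds change has five reacting atoms at the saddle point, C7, N9, N5, C8 and C4, in the step `c1ccc([CH:7]=[N+:9]=[N-:5])cc1.C[C:4]#[C:8]c1ccoc1>>C[C:4]1=[C:8](c2ccoc2)[N:5]=[N:9][C@H:7]1c1ccccc1`.

What does each partner bring to that ring? On the left stands `[N-:5]=[N+:9]=[CH:7]c1ccccc1`, whose chain of C7, N9 and N5 ends in the terminal nitrogen N5, while C7 carries one hydrogen and a phenyl ring. Beside it stands `C[C:4]#[C:8]c1ccoc1`, with C4 and C8 joined by a triple bond, a methyl group on C4 and a furan ring on C8.

Which bonds must change to reach the right-hand side? Two bonds form: C7-C4 and N5-C8. C7-N9 drops to a single bond. C4-C8 is drawn triple on the left and double on the right. The step drawn here, read from left to right, is a 1,3-dipolar cycloaddition of a diazo compound to an alkyne.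

How high is the barrier at the level that located the saddle point? The saddle point and the minima on both sides were optimised at B3LYP-D3(BJ)/def2-SVP, and each further level here is a single point on those structures. Unless something else is named, barriers are counted from the separated molecules and given in electronic energy, in the gas phase, at B3LYP-D3(BJ)/def2-SVP. For this step the calculation arrives at a barrier of 15.0 kcal/mol at B3LYP-D3(BJ)/def2-SVP in the gas phase, in electronic energy, above the separated molecules.

What do the single points give for this saddle point? Taking the same functional family first, the step carries a barrier of 23.9 kcal/mol at B3LYP/def2-SVP//B3LYP-D3(BJ)/def2-SVP in the gas phase, in electronic energy, above the separated molecules. Turning to the other functional and basis set, the step carries a barrier of 16.8 kcal/mol at PBE0-D3(BJ)/def2-TZVP//B3LYP-D3(BJ)/def2-SVP in the gas phase, in electronic energy, above the separated molecules.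

And the two ends of the path, the separate molecules on the left against the product on the right? The step comes with a -48.7 kcal/mol reaction energy at B3LYP-D3(BJ)/def2-SVP in the gas phase, in electronic energy, between the separate, relaxed molecules of the two sides. The first single point yields a -39.5 kcal/mol reaction energy at B3LYP/def2-SVP//B3LYP-D3(BJ)/def2-SVP in the gas phase, in electronic energy, between the separate, relaxed molecules of the two sides. The second yields a -53.8 kcal/mol reaction energy at PBE0-D3(BJ)/def2-TZVP//B3LYP-D3(BJ)/def2-SVP in the gas phase, in electronic energy, between the separate, relaxed molecules of the two sides.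

How far does each single-point barrier stand from the barrier at the level of the geometry? Going from B3LYP-D3(BJ)/def2-SVP to B3LYP/def2-SVP//B3LYP-D3(BJ)/def2-SVP, in electronic energy in the gas phase, raises the barrier, counted from the separated molecules, by 8.9 kcal/mol. For the second single point, going from B3LYP-D3(BJ)/def2-SVP to PBE0-D3(BJ)/def2-TZVP//B3LYP-D3(BJ)/def2-SVP, in electronic energy in the gas phase, raises the barrier, counted from the separated molecules, by 1.8 kcal/mol.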